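Question: the four-membered ring `C[CH:2]1[NH:6][C:5](=O)[NH:3]1` can fall apart in two ways that differ only in the geometry of the imine; which barrier does each way have, and what sets the two transition states apart?

Begin with the groups on the reacting atoms. C2 carries a methyl group and one hydrogen, and it is bonded to both ring nitrogens, N3 and N6. Each of these nitrogens carries one hydrogen. C5 is the carbonyl carbon and closes the ring between N6 and N3. In both paths C2-N3 breaks and N6-C5 breaks. C2-N6 rises to a double bond and N3-C5 rises to a double bond. The ring therefore splits into an imine, made of C2 and N6, and the fragment `[NH:3]=[C:5]=O`, made of N3, C5 and the oxygen. The reacting atoms form a ring of four atoms at the transition state of either path.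

The fork lies in the imine alone. Path 2 gives `[H]/[N:6]=[CH:2]\C`, where the hydrogen on N6 and the methyl group on C2 stand on the same side of the new double bond. Path 1 gives `[H]/N=C/C`, where they stand on opposite sides.

The forecaster reasoned that the bond changes would be the same electronically in both paths. It reasoned that the hydrogen on N6 and the methyl group would already be settling toward their final places as the ring opens. To the forecaster, a methyl group next to that hydrogen should be worse off than a methyl group next to the nitrogen lone pair. The imine with the two groups on opposite sides should then be the more stable one, and that preference should be felt in part at the saddle point. The forecaster expected that path 1 would have the lower barrier, by a gap it thought to be small.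

For what follows, unless something else is named, an energy here is an electronic energy at ωB97M-V/def2-TZVP on geometries from B3LYP-D3(BJ)/def2-SVP in the gas phase, and a barrier is counted from the minimum at the reactant end of the path. On the ranking of the two barriers, the blind forecast that path 1 would have the lower barrier does not hold: the barrier in electronic energy above the minimum at the reactant end of the path at ωB97M-V/def2-TZVP//B3LYP-D3(BJ)/def2-SVP in the gas phase on path 1, 44.7 kcal/mol, is higher than that on path 2, 41.2 kcal/mol. The blind forecast of 1.5 kcal/mol for the gap by which path 1 would lie below the other, both barriers taken in electronic energy above the minimum at the reactant end of the path at ωB97M-V/def2-TZVP//B3LYP-D3(BJ)/def2-SVP in the gas phase, came out 5.0 kcal/mol too large.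

Set side by side in the calculation, the barrier in electronic energy above the minimum at the reactant end of the path at ωB97M-V/def2-TZVP//B3LYP-D3(BJ)/def2-SVP in the gas phase of path 2 lies 3.5 kcal/mol below that of path 1. As the verdict, path 2 is favoured over path 1, of the paths computed. On the geometry's own footing, path 2 shows a barrier on path 2 of 39.1 kcal/mol in electronic energy above the minimum at the reactant end of the path at B3LYP-D3(BJ)/def2-SVP in the gas phase. Path 1 has a barrier on path 1 of 42.6 kcal/mol in electronic energy above the minimum at the reactant end of the path at B3LYP-D3(BJ)/def2-SVP in the gas phase.

How do the product sides compare? Here the reaction energy in electronic energy between the minima at the two ends of the path at ωB97M-V/def2-TZVP//B3LYP-D3(BJ)/def2-SVP in the gas phase on path 1, 11.3 kcal/mol, and that on path 2, 11.8 kcal/mol, are about the same.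

Now the transition states themselves. A word on the measures: the charges are IAO charges and the bond orders are of Wiberg's kind, in the IAO basis, at B3LYP-D3(BJ)/def2-SVP. As to position along the path, the transition state is central in both paths. Within the ring, at the transition state of path 2, N6-C5 is less advanced than C2-N3, and at the transition state of path 1, C2-N3 is further along than N6-C5. For the progress of bond breaking, on average the two breaking bonds stand at 47% of their change in bond order at the transition state of path 2. In the other case, on average the two breaking bonds stand at 52% of their change in bond order at the transition state of path 1. For the remaining quantities, the two paths are about the same in the charge on C2, the charge on N6, the charge on C5, the charge on N3 and the synchronicity, all at the transition state.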